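What exactly is "the barrier" of this step, when one saddle point can be quoted as several different numbers?

Start with the step as drawn, `FC(F)(F)c1ccc([C:8]#[N+:1][CH2-:5])cc1.[CH2:4]=[O:2]>>FC(F)(F)c1ccc([C:8]2=[N:1][CH2:5][O:2][CH2:4]2)cc1`, and with the groups on the atoms that react. On the left, C8 carries a benzene ring, and that ring bears a trifluoromethyl group para to C8. C8 is joined to N1, which has a formal positive charge, and N1 is joined to C5, a methylene end with a formal negative charge. The partner is formaldehyde, in which C4 bears two hydrogens and is joined to O2. Reading across the arrow, C8-C4 forms and C5-O2 forms, so two bonds are new, while C8-N1 drops from a triple to a double bond and C4-O2 drops to a single bond. The product carries a five-membered ring.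

As drawn, from left to right, this step is a 1,3-dipolar cycloaddition of a nitrile ylide to a carbonyl group.

Now to your question, which splits into three. How high does the saddle point stand above the starting point? How much does that height depend on the method used for the energy, while the geometries stay as they are? And where does the step lead once it has passed the saddle point?

Each of these needs a convention, so let us fix one first. For this step, what follows is electronic energy at ωB97M-V/def2-TZVP on geometries from B3LYP-D3(BJ)/def2-SVP in the gas phase, with each barrier counted from the complex of the two partners, wherever nothing else is named. On that convention, the calculation finds a 2.8 kcal/mol barrier above the complex of the two partners, in electronic energy at ωB97M-V/def2-TZVP//B3LYP-D3(BJ)/def2-SVP in the gas phase.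

That is one number for one saddle point. Now leave every atom where it is and change the method alone. Side by side, keeping the structures of the saddle point and of the minima on both sides as B3LYP-D3(BJ)/def2-SVP gave them, the barrier in electronic energy above the complex of the two partners in the gas phase is 2.0 kcal/mol at B3LYP-D3(BJ)/def2-SVP, 2.4 kcal/mol at B3LYP/6-31G(d), 1.1 kcal/mol at B3LYP-D3(BJ)/6-31G(d), 0.5 kcal/mol at PBE0-D3(BJ)/def2-TZVP and 2.8 kcal/mol at ωB97M-V/def2-TZVP.

Each of these can be quoted as the barrier, provided its level comes with it. Next, measure them against the level of the geometries, one at a time. Take the first comparison: going from B3LYP-D3(BJ)/def2-SVP to B3LYP/6-31G(d)//B3LYP-D3(BJ)/def2-SVP, in electronic energy in the gas phase, moves the barrier, counted from the complex of the two partners, by 0.4 kcal/mol: the two values count as about the same. The second runs the same way: going from B3LYP-D3(BJ)/def2-SVP to B3LYP-D3(BJ)/6-31G(d)//B3LYP-D3(BJ)/def2-SVP, in electronic energy in the gas phase, moves the barrier, counted from the complex of the two partners, by 0.9 kcal/mol: the two values count as about the same. In the third comparison, going from B3LYP-D3(BJ)/def2-SVP to PBE0-D3(BJ)/def2-TZVP//B3LYP-D3(BJ)/def2-SVP, in electronic energy in the gas phase, lowers the barrier, counted from the complex of the two partners, by 1.5 kcal/mol.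

That leaves your third question, the place where the step ends.

The path has a -55.1 kcal/mol reaction energy between the minima at the two ends of the path, in electronic energy at B3LYP-D3(BJ)/def2-SVP in the gas phase.

The step has a -62.5 kcal/mol reaction energy between the minima at the two ends of the path, in electronic energy at ωB97M-V/def2-TZVP//B3LYP-D3(BJ)/def2-SVP in the gas phase.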